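`CC(=O)[CH:5]=[N+:7]=[N-:9].CS(=O)(=O)[C:2]#[N:6]`

Let us stand at the board and look at what sits around the reacting atoms. In the first molecule, C5 carries one hydrogen and an acetyl group and is bonded to N7, which is bonded in turn to the terminal N9. N7 bears the formal positive charge and N9 the formal negative charge. In the second molecule, C2 carries a methylsulfonyl group and is triply bonded to N6. Here is the whole step, with labels on the reacting atoms: `CC(=O)[CH:5]=[N+:7]=[N-:9].CS(=O)(=O)[C:2]#[N:6]>>CC(=O)[C@H:5]1[N:7]=[N:9][N:6]=[C:2]1S(C)(=O)=O`.

The step drawn here, read from left to right, is a 1,3-dipolar cycloaddition of a diazo compound to a nitrile.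

Reading across the drawing, we find two new bonds, C5-C2 and N9-N6, and C5-N7 drops to a single bond while C2-N6 drops to a double bond. The product is a ring of five atoms, C5, N7, N9, N6 and C2, with the acetyl group and its hydrogen on C5 and the methylsulfonyl group on C2.

The calculation locates the saddle point of this step at B3LYP-D3(BJ)/def2-SVP in gas phase, and there the reacting atoms form a ring of five atoms. The minima on both sides are optimised at that level too, and B3LYP/6-31G(d) and PBE0-D3(BJ)/def2-SVP are single points on those geometries. How high does this saddle point stand above the separated molecules? How far does that number differ from one level to another? And what reaction energy goes with it at each level?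

The level is B3LYP-D3(BJ)/def2-SVP in the gas phase and the energies are given in electronic energy, unless something else is named; a barrier is counted from the separated molecules. We take the shifts one level at a time, B3LYP/6-31G(d) and then PBE0-D3(BJ)/def2-SVP. Going from B3LYP-D3(BJ)/def2-SVP to B3LYP/6-31G(d)//B3LYP-D3(BJ)/def2-SVP, in electronic energy in the gas phase, raises the barrier, counted from the separated molecules, by 9.2 kcal/mol. Going from B3LYP-D3(BJ)/def2-SVP to PBE0-D3(BJ)/def2-SVP//B3LYP-D3(BJ)/def2-SVP, in electronic energy in the gas phase, moves the barrier, counted from the separated molecules, by 1.0 kcal/mol, which counts as about the same.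

Now we write the barriers themselves on the board, beginning with the geometry's own level. On the geometries optimised at B3LYP-D3(BJ)/def2-SVP, the saddle point's and those of the minima on both sides, the barrier in electronic energy above the separated molecules in the gas phase comes to 4.2 kcal/mol at B3LYP-D3(BJ)/def2-SVP, 13.4 kcal/mol at B3LYP/6-31G(d) and 3.2 kcal/mol at PBE0-D3(BJ)/def2-SVP.

That leaves the two ends of the step. The calculation gives the step a -14.4 kcal/mol reaction energy in electronic energy between the separate, relaxed molecules of the two sides at B3LYP-D3(BJ)/def2-SVP in the gas phase. Beside it on the board we write a -8.4 kcal/mol reaction energy in electronic energy between the separate, relaxed molecules of the two sides at B3LYP/6-31G(d)//B3LYP-D3(BJ)/def2-SVP in the gas phase. The third entry in the column is a -21.9 kcal/mol reaction energy in electronic energy between the separate, relaxed molecules of the two sides at PBE0-D3(BJ)/def2-SVP//B3LYP-D3(BJ)/def2-SVP in the gas phase.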